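Notes to self on the ring closure of `N=C=NCC(=O)O` to `[H]/N=C1/OC2(O)CN12`. What the forecaster could see: the two drawn structures, the list of bonds that change, the method and the medium. What it could not see: any energy, any length, any bond order. With labels the reaction is `N=[C:8]=[N:9]C[C:2](O)=[O:1]>>[H]/N=[C:8]1/[O:1][C:2]2(O)C[N:9]12`.

Reading the drawing. N9 is joined to a methylene group, and that methylene group carries C2. When the C2-N9 bond forms, a three-membered ring closes. When the C8-O1 bond forms, a four-membered ring closes, and the two rings share an edge. C2-O1 drops to a single bond. N9-C8 drops to a single bond as well. The outer imine nitrogen stays on C8 and the hydroxyl group stays on C2.

Now the forecast, kept short. The forecaster reasoned that the product gives up the stabilisation of both the carbonyl group and the cumulated double bonds, and it reasoned that the small fused bicycle costs energy on top. The step was therefore expected to be strongly endothermic. From that the forecaster inferred a late transition state, so both new bonds should already be fairly short at the saddle. The forecaster judged the nitrogen a middling nucleophile and the carboxyl carbon a middling electrophile. It also expected that bending the linear cumulated unit and pinching the small ring shut would push the barrier beyond that of an ordinary addition. The forecaster thought the nitrogen-carbon pairing the stronger one, so the bond in the three-membered ring was expected to be slightly the more advanced. Its guessed lengths should be read with that ordering in mind.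

Over to the computed saddle point, geometry to begin with. The reacting atoms form a ring of four atoms there, and the structure has a single imaginary frequency of 335i cm-1. For the nitrogen end the optimised geometry shows a C2-N9 distance of 1.90 Å at the transition state, against a C2-N9 distance of 1.49 Å at the product end of the path. The blind forecast of 1.70 Å for C2-N9 at the transition state is 0.20 Å shorter than the calculated value. The oxygen end comes next, where the calculation finds a C8-O1 distance of 1.46 Å, beside a C8-O1 distance of 1.39 Å at the product end of the path. On this second length: the blind forecast of 1.85 Å for C8-O1 at the transition state is 0.39 Å longer than the calculated value.

A convention before bond orders: charges are IAO charges and bond orders are Wiberg bond orders in the IAO basis, at B3LYP-D3(BJ)/def2-SVP. Counted that way, C2-N9 stands at 50% of its change in bond order at the transition state, and C8-O1 stands at 83% of its change in bond order. The blind forecast that C2-N9 would be slightly the more advanced bond does not hold: C8-O1 is ahead. For the pair, on average the two forming bonds stand at 67% of their change in bond order. As to where the saddle sits on the path, the blind forecast that the transition state would be late holds: the saddle point is late.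

Energies come at the end, and they need their convention as well: barriers are counted from the minimum at the reactant end of the path; unless something else is named they are given in electronic energy, in the gas phase, at ωB97M-V/def2-TZVP//B3LYP-D3(BJ)/def2-SVP. The two minima are separated by a reaction energy of 45.4 kcal/mol in electronic energy between the minima at the two ends of the path at ωB97M-V/def2-TZVP//B3LYP-D3(BJ)/def2-SVP in the gas phase. The climb to the saddle point is a barrier in electronic energy above the minimum at the reactant end of the path at ωB97M-V/def2-TZVP//B3LYP-D3(BJ)/def2-SVP in the gas phase that comes to 56.0 kcal/mol. The blind forecast of 50.0 kcal/mol for the barrier in electronic energy above the minimum at the reactant end of the path at ωB97M-V/def2-TZVP//B3LYP-D3(BJ)/def2-SVP in the gas phase lies 6.0 kcal/mol under the calculated value.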